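Let us put the two molecules on the board, `C[N:4](C)[CH:7](C)[CH3:1]` and `N[CH:9]=[O:3]`, and simply read them. N4 is a tertiary amine nitrogen: it carries two methyl groups and the isopropyl carbon C7. C7 in turn holds a spectator methyl group and C1, a methyl carbon whose neighbours are carbon and hydrogen only, and H1 is one of its hydrogens. On the other partner, C9 is the carbonyl carbon, double-bonded to O3 and bearing an amino group and a hydrogen.

The products are `C[CH:7]=[CH2:1]` and `C[N:4](C)[CH:9](N)[OH:3]`. N4-C9 forms and H1-O3 forms. C1-H1 breaks and C7-N4 breaks. C9-O3 drops to a single bond, and C7-C1 rises to a double bond. If we trace H1, C1, C7, N4, C9, O3 and return to H1, the reacting atoms form a ring of six atoms at the transition state.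

What would one say from the drawing alone? The forecaster reasoned that H1 is a plain alkyl hydrogen with nothing nearby to acidify it. It reasoned that the amino group on C9 deactivates the carbonyl toward attack. It judged that cutting an unactivated bond from nitrogen to an alkyl carbon should be costly, and that the products should gain nothing much over the reactants, so the barrier should be high. On the sequence, the forecaster argued that the attack of N4 on C9 is the only motion that could start without paying for the hard breakings, so that bond should change before H1-O3. Negative charge on O3 would then pull H1 across while the isopropyl group departs, so the forecaster pictured a path in two stages through a single saddle point. With the step expected to cost energy overall, it expected a late transition state.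

Now we walk along the computed path. Our convention for the energies is this: unless something else is named, an energy here is an electronic energy at B3LYP-D3(BJ)/def2-SVP in the gas phase, and a barrier is counted from the complex of the two partners. Likewise, the charges are IAO charges and the bond orders are of Wiberg's kind, in the IAO basis.

Where does the top of the path lie, and where is H1 there between C1 and O3? In the calculation, at 61% of the stretch of the path in which the bonds change the electronic energy at B3LYP-D3(BJ)/def2-SVP in the gas phase is 59.2 kcal/mol above the complex of the two partners, with N4-C9 at 1.63 Å (bond order 0.73), H1-O3 at 1.18 Å (0.47), C1-H1 at 1.45 Å (0.40), C7-N4 at 1.87 Å (0.56). For the pair of bonds to the hydrogen, at the transition state, C1-H1 and H1-O3 are about equally far along. For the two bonds at nitrogen, at the transition state, N4-C9 is further along than C7-N4.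

As to the position of this saddle point, the blind forecast that the transition state would be late does not hold: judged by how far the bond changes have come, the transition state is central.

Next we write down the height. The path's own top corresponds to a barrier in electronic energy above the complex of the two partners at B3LYP-D3(BJ)/def2-SVP in the gas phase that comes to 59.2 kcal/mol. A single-point energy on the same geometry yields a barrier in electronic energy above the complex of the two partners at ωB97M-V/def2-TZVP//B3LYP-D3(BJ)/def2-SVP in the gas phase that comes to 60.0 kcal/mol. The blind forecast of 48.0 kcal/mol for the barrier in electronic energy above the complex of the two partners at B3LYP-D3(BJ)/def2-SVP in the gas phase was 11.2 kcal/mol too low.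

Do the bonds go jointly or in turn? We ask about the hydrogen transfer and the departure of nitrogen from C7: along the path C1-H1 and H1-O3 change together, and along the path C1-H1 and C7-N4 change together. On the number of stages, the blind forecast that the path would run in two stages does not hold: along the path the bonds change in one stage. Concerning the new bond at nitrogen against the new bond at oxygen, the forecast that N4-C9 would change before H1-O3 along the path has the numbers leaning in its favour: they put N4-C9 ahead, though not by enough on every measure for a firm call.

What remains is the product end, where we look at what is still holding C7 to N4 and at the energy that is left: at 98% of the stretch of the path in which the bonds change the electronic energy at B3LYP-D3(BJ)/def2-SVP in the gas phase is 39.4 kcal/mol above the complex of the two partners, with N4-C9 at 1.48 Å (bond order 0.92), H1-O3 at 0.98 Å (0.79), C1-H1 at 1.90 Å (0.06), C7-N4 at 2.35 Å (0.10).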